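In `C[N+:5](=[CH2:9])[CH2-:6].CCC[C:1]#[C:2]C>>CCC[C:1]1=[C:2](C)[CH2:9][N:5](C)[CH2:6]1` the nitrogen N5 bears a methyl group and the formal positive charge, while its neighbours C9 and C6 carry hydrogens alone, and C6 bears the formal negative charge. The alkyne carries a propyl group on C1 and a methyl group on C2. The step drawn here, read from left to right, is a 1,3-dipolar cycloaddition of an azomethine ylide to an alkyne. The new bonds C9-C2 and C6-C1 close a ring of five atoms, N5-C9 drops from a double to a single bond, and the product has a double bond between C1 and C2.

The forecaster reasoned that an ylide with no withdrawing group on its end carbons would sit high in energy. The forecaster judged that the alkyl groups on the alkyne would leave its acceptor orbital unlowered. The barrier should then stand noticeably above that for an electron-poor partner. The forecaster expected the reactivity of the ylide to keep the barrier in check, while bending the linear alkyne would add to it. The forecaster also expected the step to run strongly downhill. A high-energy dipole would be consumed, and two new carbon-carbon sigma bonds would replace one weak pi bond and the delocalized ylide system. The alkyl groups should stabilize the remaining double bond as well.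

Unless something else is named, barriers are counted from the separated molecules and given in electronic energy, in the gas phase, at ωB97M-V/def2-TZVP//B3LYP-D3(BJ)/def2-SVP. The calculation finds a 3.1 kcal/mol barrier at ωB97M-V/def2-TZVP//B3LYP-D3(BJ)/def2-SVP in the gas phase, in electronic energy, above the separated molecules. The blind forecast of 13.0 kcal/mol for the barrier in electronic energy above the separated molecules at ωB97M-V/def2-TZVP//B3LYP-D3(BJ)/def2-SVP in the gas phase proved 9.9 kcal/mol too high.

The next kind of energy brings a 4.8 kcal/mol barrier at ωB97M-V/def2-TZVP//B3LYP-D3(BJ)/def2-SVP in the gas phase, in electronic energy with zero-point energy, above the separated molecules. Enthalpy then gives a 4.1 kcal/mol barrier at ωB97M-V/def2-TZVP//B3LYP-D3(BJ)/def2-SVP in the gas phase, in enthalpy, above the separated molecules. The harmonic treatment of free energy brings an 18.2 kcal/mol barrier at ωB97M-V/def2-TZVP//B3LYP-D3(BJ)/def2-SVP in the gas phase, in free energy (harmonic, 1 atm), above the separated molecules. The treatment of low modes after Grimme places the entropy of each vibration between that of a harmonic oscillator and that of a free rotor, closer to the rotor the softer the vibration, while zero-point energy and enthalpy stay harmonic. With that treatment the step has an 18.1 kcal/mol barrier at ωB97M-V/def2-TZVP//B3LYP-D3(BJ)/def2-SVP in the gas phase, in free energy (low modes after Grimme, 1 atm), above the separated molecules. A change of standard state leads to a 16.3 kcal/mol barrier at ωB97M-V/def2-TZVP//B3LYP-D3(BJ)/def2-SVP in the gas phase, in free energy (harmonic, 1 M), above the separated molecules, and to a 16.2 kcal/mol barrier at ωB97M-V/def2-TZVP//B3LYP-D3(BJ)/def2-SVP in the gas phase, in free energy (low modes after Grimme, 1 M), above the separated molecules.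

A second zero is the complex that the two partners form. From this starting point the saddle point stands at a 6.7 kcal/mol barrier at ωB97M-V/def2-TZVP//B3LYP-D3(BJ)/def2-SVP in the gas phase, in electronic energy, above the complex of the two partners. The same zero carries a 9.7 kcal/mol barrier at ωB97M-V/def2-TZVP//B3LYP-D3(BJ)/def2-SVP in the gas phase, in free energy (low modes after Grimme, 1 atm), above the complex of the two partners.

The step has a reaction energy of -78.7 kcal/mol at ωB97M-V/def2-TZVP//B3LYP-D3(BJ)/def2-SVP in the gas phase, in electronic energy, between the minima at the two ends of the path. It has a reaction energy of -75.4 kcal/mol at B3LYP-D3(BJ)/def2-SVP in the gas phase, in electronic energy, between the minima at the two ends of the path. It also has a reaction energy of -84.7 kcal/mol at ωB97M-V/def2-TZVP//B3LYP-D3(BJ)/def2-SVP in the gas phase, in electronic energy, between the separate, relaxed molecules of the two sides. The blind forecast of -62.0 kcal/mol for the reaction energy in electronic energy between the separate, relaxed molecules of the two sides at ωB97M-V/def2-TZVP//B3LYP-D3(BJ)/def2-SVP in the gas phase proved 22.7 kcal/mol too high.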